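How far along its path does the saddle point of this step lie, how does that go with the reaction energy, and does this step go with its class? Start at the reactant end of the path, before any bond has started to change, where there are two separate molecules. The reaction in question is `O=[C:9]=[CH2:3].COC[C:5]#[CH:1]>>COC[C:5]1=[CH:1][C:9](=O)[CH2:3]1`. The step drawn here, read from left to right, is a [2+2] cycloaddition of a ketene with an alkyne to a cyclobutenone.

One molecule, `[CH2:3]=[C:9]=O`, is ketene itself, a chain of three heavy atoms: the oxygen, C9 and C3. C9 carries a double bond to the oxygen and a double bond to C3, and it bears no hydrogen. C3 is a methylene end with two hydrogens. The other molecule, `[CH:1]#[C:5]COC`, is a terminal alkyne with an ether oxygen in its side chain. C1 is the terminal alkyne carbon and bears one hydrogen. C5 is the inner alkyne carbon and bears a methoxymethyl group: a methylene carbon joined to C5, then the ether oxygen, then a methyl group. The ether oxygen thus stands two bonds away from C5.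

Joining these two molecules into one ring takes two new carbon-carbon bonds. C3-C5 forms between the methylene end of the ketene and the substituted alkyne carbon. C9-C1 forms between the carbonyl carbon of the ketene and the terminal alkyne carbon. C3-C9 drops to a single bond. C1-C5 is drawn as a triple bond on the left and as a double bond on the right. Every atom of both reactants stands in the product.

The product, `COC[C:5]1=[CH:1][C:9](=O)[CH2:3]1`, has a four-membered ring made of C5, C1, C9 and C3. C9 is now a ring ketone carbon with its oxygen. C3 is a ring methylene with its two hydrogens. C1 is a ring alkene carbon with its one hydrogen, and it links C5 to C9, so the ring double bond is joined directly to the carbonyl carbon. C5 is the other ring alkene carbon and holds the methoxymethyl group. Of the four reacting carbons, C5 alone carries a carbon substituent outside the ring; C1 and C3 carry hydrogen, and C9 carries the oxygen.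

Counted from the complex of the two partners, the energies are electronic, at B3LYP-D3(BJ)/def2-SVP in the gas phase; how far a bond has come is measured by the share made of its change in Wiberg bond order from end to end of the path. The barrier comes to 26.5 kcal/mol, the reaction energy to -39.0 kcal/mol. The saddle point has C3-C5 at 2.54 Å (bond order 0.29) and C9-C1 at 1.64 Å (bond order 0.70). At the saddle point the two forming bonds have come 48% of their way on the mean; its class, 39 steps computed alike, has a median of 42%, with eight of ten from 29% to 46%: this step lies over the upper end of that span. Of these steps the half with a reaction energy of -40.0 kcal/mol or under has its saddle points at a median of 36%, the other half at 45%: in this class the bonds have come less far at the saddle points of the more downhill steps; this step is of the less downhill half. Beside two other classes computed alike, from the most downhill on, each with its median reaction energy and the median of how far the bonds have come at its saddle points: this step's class, 39 steps: -40.0 kcal/mol, 42%; a 1,3-dipolar cycloaddition of a diazo compound to an alkene, 675 steps: -23.3 kcal/mol, 34%; a Chugaev elimination, 110 steps: +5.0 kcal/mol, 46%. In 0 of every 100 steps of this step's class the bond that stands in C3-C5's place is further along at the saddle point than the one in C9-C1's, in 97 the other way round; in 3 the two are level or no call can be made; in this step C9-C1 is the further along. In this step's class the bonds have come within 13 points of the class's median in eight of ten or more of the steps: so much to allow for on a next step of the class; less far the more downhill that next step is. At the more reliable ωB97M-V/def2-TZVP the median reaction energy for the 1,3-dipolar cycloaddition of a diazo compound to an alkene would be about -31 kcal/mol in place of -23.3 kcal/mol.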